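`C[n:2]1[n:7][n:6][c:5](-c2ccc(Cl)o2)[n:9]1`

Groups at the reacting atoms, as drawn: a methyl group on N2 and a chlorinated furan ring on C5, in `C[n:2]1[n:7][n:6][c:5](-c2ccc(Cl)o2)[n:9]1>>C[N-:2][N+:9]#[C:5]c1ccc(Cl)o1.[N:7]#[N:6]`. As drawn, from left to right, this step is a loss of dinitrogen from a 2-substituted tetrazole to a nitrile imine. The reactant, `C[n:2]1[n:7][n:6][c:5](-c2ccc(Cl)o2)[n:9]1`, is a five-membered ring of four nitrogens and one carbon, bonded round as N2, N7, N6, C5, N9. N6, N7 and N9 carry no substituent. The furan ring is joined to C5 through a furan carbon next to the oxygen, and the chlorine sits on the other carbon next to that oxygen. Two bonds break: C5-N6 and N2-N7. N7 and N6 leave as `N#N`, drawn with a triple bond between them. The other product is the open chain `C[N-:2][N+:9]#[C:5]c1ccc(Cl)o1`: methyl on N2, N2 bonded to N9, N9 bonded to C5, C5 bonded to the furan ring. In that chain N2 carries a formal negative charge and N9 a formal positive one, and C5-N9 is drawn as a triple bond. All barriers rest on electronic energies from B3LYP-D3(BJ)/def2-SVP; every barrier is taken from the reactant at its lowest located minimum; every structure stays as optimised in the gas phase; a solvent model changes the energy alone. For this step a barrier of 43.7 kcal/mol in the gas phase stands beside one of 45.6 kcal/mol in a conductor-like polarizable continuum model of toluene: the change of medium shifts the barrier by +1.9 kcal/mol. With 274 steps of this class counted, eight of ten shifts lie from +0.6 kcal/mol to +2.0 kcal/mol, around a median of +1.7 kcal/mol; this step is one of the counted; it lies within that span. When a further step of the class is taken up, add 1.7 kcal/mol to its barrier in the gas phase to estimate the one in the conductor-like model of toluene; the margin that goes with the estimate is 1.1 kcal/mol (so far does the span reach from its median); the margin tells how well the one medium's barrier can stand in for the other's, nothing on the continuum model's accuracy; the margin of this class is larger than half of its median shift (1.1 kcal/mol against 1.7 kcal/mol): in eight of ten counted steps the barrier shifts the same way, by +0.6 kcal/mol at one end and +2.0 kcal/mol at the other. Taking this step as the case, 43.7 kcal/mol plus 1.7 kcal/mol is 45.4 kcal/mol, beside 45.6 kcal/mol computed in the conductor-like model of toluene; the gap, 0.2 kcal/mol, lies inside the margin; had nothing been added, 1.9 kcal/mol would lie between the two.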